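`C[N:6]([Cl:4])[B-:3]1([c:1]2ccccc2)OCCO1`

Notes to self, reading the reactant before anything else. B3 carries the formal negative charge and holds four groups: a phenyl ring through C1, the nitrogen N6, and two ring oxygens. The ring with those two oxygens is five-membered. N6 sits right next to the boron and carries a methyl group and Cl4. So the phenyl carbon and the chlorine stand on neighbouring atoms.

The whole step as drawn: `C[N:6]([Cl:4])[B-:3]1([c:1]2ccccc2)OCCO1>>C[N:6]([B:3]1OCCO1)[c:1]1ccccc1.[Cl-:4]`

As drawn, from left to right, this step is a shift of carbon from boron to nitrogen with loss of chloride.

Reading the right side: C1-N6 forms, C1-B3 breaks and N6-Cl4 breaks. B3 now has three groups and no formal charge, N6 holds the methyl group, the phenyl ring and B3, and the formal negative charge stands on the free chloride.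

Now the forecaster's reasoning, from the structures alone. The forecaster reasoned that the weak nitrogen-chlorine bond and the good chloride leaving group would make N6 the electrophilic end. It reasoned that the electron surplus on boron would drive the shift. The forecaster judged that a good anionic leaving group and a shifting aryl group should keep the barrier accessible without strong heating. The forecaster thought that the carbon-boron bond would have to be largely broken and the nitrogen-chlorine bond stretched before the new carbon-nitrogen bond could form, and that this would cost energy.

For the overall step, the forecaster expected the products to be favoured. It reasoned that a weak nitrogen-chlorine bond and a moderately weak carbon-boron bond would be replaced by a strong carbon-nitrogen bond and a boron-nitrogen bond with added pi character. The forecaster expected the chloride ion to be well stabilised by the polar continuum.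

So how high is the saddle point?

Unless something else is named, barriers are counted from the minimum at the reactant end of the path and given in electronic energy, in a conductor-like polarizable continuum model of tetrahydrofuran, at ωB97M-V/def2-TZVP//B3LYP-D3(BJ)/ma-def2-SVP (with p functions on hydrogen); the geometries were optimised in that medium too.

The calculation finds a barrier that comes to 20.7 kcal/mol above the minimum at the reactant end of the path, in electronic energy at ωB97M-V/def2-TZVP//B3LYP-D3(BJ)/ma-def2-SVP (with p functions on hydrogen) in a conductor-like polarizable continuum model of tetrahydrofuran.

The blind forecast of 16.0 kcal/mol for the barrier in electronic energy above the minimum at the reactant end of the path at ωB97M-V/def2-TZVP//B3LYP-D3(BJ)/ma-def2-SVP (with p functions on hydrogen) in a conductor-like polarizable continuum model of tetrahydrofuran came out 4.7 kcal/mol too low.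

That is the bare electronic number, and the same saddle point can be quoted in other kinds of energy. With zero-point energy included, the path has a barrier that comes to 19.7 kcal/mol above the minimum at the reactant end of the path, in electronic energy with zero-point energy at ωB97M-V/def2-TZVP//B3LYP-D3(BJ)/ma-def2-SVP (with p functions on hydrogen) in a conductor-like polarizable continuum model of tetrahydrofuran.

The enthalpy of activation is the enthalpy difference between saddle point and reactant minimum, with the zero-point and thermal terms put on top of the electronic energy.

Here the calculation has a barrier that comes to 19.8 kcal/mol above the minimum at the reactant end of the path, in enthalpy at ωB97M-V/def2-TZVP//B3LYP-D3(BJ)/ma-def2-SVP (with p functions on hydrogen) in a conductor-like polarizable continuum model of tetrahydrofuran.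

Going from electronic energy to enthalpy at B3LYP-D3(BJ)/ma-def2-SVP (with p functions on hydrogen) in a conductor-like polarizable continuum model of tetrahydrofuran moves the barrier, counted from the minimum at the reactant end of the path, by 0.9 kcal/mol: the two values count as about the same.

Harmonic free energy comes next, with a barrier that comes to 19.7 kcal/mol above the minimum at the reactant end of the path, in free energy (harmonic, 1 atm) at ωB97M-V/def2-TZVP//B3LYP-D3(BJ)/ma-def2-SVP (with p functions on hydrogen) in a conductor-like polarizable continuum model of tetrahydrofuran.

Going from electronic energy to free energy (harmonic, 1 atm) at B3LYP-D3(BJ)/ma-def2-SVP (with p functions on hydrogen) in a conductor-like polarizable continuum model of tetrahydrofuran moves the barrier, counted from the minimum at the reactant end of the path, by 1.0 kcal/mol: the two values count as about the same.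

Treating the low modes after Grimme gives a barrier that comes to 19.5 kcal/mol above the minimum at the reactant end of the path, in free energy (low modes after Grimme, 1 atm) at ωB97M-V/def2-TZVP//B3LYP-D3(BJ)/ma-def2-SVP (with p functions on hydrogen) in a conductor-like polarizable continuum model of tetrahydrofuran.

Going from electronic energy to free energy (low modes after Grimme, 1 atm) at B3LYP-D3(BJ)/ma-def2-SVP (with p functions on hydrogen) in a conductor-like polarizable continuum model of tetrahydrofuran lowers the barrier, counted from the minimum at the reactant end of the path, by 1.2 kcal/mol.

Last comes the standard state, where the harmonic treatment gives a barrier that comes to 19.7 kcal/mol above the minimum at the reactant end of the path, in free energy (harmonic, 1 M) at ωB97M-V/def2-TZVP//B3LYP-D3(BJ)/ma-def2-SVP (with p functions on hydrogen) in a conductor-like polarizable continuum model of tetrahydrofuran.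

Its low-mode partner is a barrier that comes to 19.5 kcal/mol above the minimum at the reactant end of the path, in free energy (low modes after Grimme, 1 M) at ωB97M-V/def2-TZVP//B3LYP-D3(BJ)/ma-def2-SVP (with p functions on hydrogen) in a conductor-like polarizable continuum model of tetrahydrofuran.

Now where the step leads. The path ends with a -66.0 kcal/mol reaction energy between the minima at the two ends of the path, in electronic energy at ωB97M-V/def2-TZVP//B3LYP-D3(BJ)/ma-def2-SVP (with p functions on hydrogen) in a conductor-like polarizable continuum model of tetrahydrofuran.

The calculation also has a -75.5 kcal/mol reaction energy between the minima at the two ends of the path, in electronic energy at B3LYP-D3(BJ)/ma-def2-SVP (with p functions on hydrogen) in a conductor-like polarizable continuum model of tetrahydrofuran.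

On the overall energy of the step, the blind forecast of -50.0 kcal/mol for the reaction energy in electronic energy between the minima at the two ends of the path at ωB97M-V/def2-TZVP//B3LYP-D3(BJ)/ma-def2-SVP (with p functions on hydrogen) in a conductor-like polarizable continuum model of tetrahydrofuran came out 16.0 kcal/mol too high.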